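I start at the reactant end, with the two molecules apart and every bond as drawn. The reaction to follow is `C=C[N:2]=[N+:3]=[N-:1].CCC/[CH:5]=[CH:7]/C>>C=C[N:2]1[N:3]=[N:1][C@@H:5](CCC)[C@@H:7]1C`. I read the left side atom by atom. One molecule is a chain of three nitrogens, N2, N3 and N1, drawn with double bonds from N3 to both neighbours. N3 bears the formal positive charge and N1 the formal negative charge. N2 carries a vinyl group. The other molecule has a double bond between C5 and C7. C5 carries a propyl group and C7 a methyl group. Each of them has one hydrogen.

Now the right side. I find a ring of five atoms: N2, N3, N1, C5 and C7. The vinyl group stays on N2, outside the ring. The formal charges are gone. I list what must change. Two bonds form: N2-C7 and N1-C5. Both ends of the nitrogen chain reach the carbons, and N3 stays in the middle. C7-C5 drops to a single bond. N2-N3 drops to a single bond.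

The step drawn here, read from left to right, is a 1,3-dipolar cycloaddition of an azide to an alkene.

I commit to that reading and turn to the calculation. I fix my terms here. Energies are given in electronic energy at B3LYP-D3(BJ)/def2-SVP in the gas phase and a barrier is counted from the complex of the two partners, unless something else is named. By bond order is meant the Wiberg bond order in the IAO basis.

I look at N2 and C7, and at N1 and C5. How far apart do they stand at the start of the stretch where the bonds change? 1% of the way along the stretch of the path in which the bonds change, the electronic energy at B3LYP-D3(BJ)/def2-SVP in the gas phase lies 10.1 kcal/mol above the complex of the two partners; N2-C7 measures 2.56 Å (bond order 0.05), N1-C5 measures 2.62 Å (0.05).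

Where does the transition state lie? The transition state comes at 43% of the stretch of the path in which the bonds change.

How high is the barrier? The calculation gives an 18.5 kcal/mol barrier in electronic energy above the complex of the two partners at B3LYP-D3(BJ)/def2-SVP in the gas phase. Beside it stands a 24.1 kcal/mol barrier in electronic energy above the complex of the two partners at ωB97M-V/def2-TZVP//B3LYP-D3(BJ)/def2-SVP in the gas phase.

Is the transition state early or late? At the transition state the two forming bonds stand, on average, at 34% of their change in bond order; under 40% counts as early and over 60% as late, so it is early; the per cent of the stretch measures something else, the place on the way. Along the path the bonds change in one stage.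

Next I look at N2-C7 and N1-C5 once more. 49% of the way along the stretch of the path in which the bonds change, the electronic energy at B3LYP-D3(BJ)/def2-SVP in the gas phase lies 18.2 kcal/mol above the complex of the two partners; N2-C7 measures 2.14 Å (bond order 0.36), N1-C5 measures 2.05 Å (0.44). At 49% of that stretch the path is not yet at its end: the energy there lies 42.5 kcal/mol above the minimum at the product end of the path. The step has a reaction energy of -24.3 kcal/mol in electronic energy between the minima at the two ends of the path at B3LYP-D3(BJ)/def2-SVP in the gas phase.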